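How does the step drawn below run along its path: which bonds change, where does the transition state lie, how high is the barrier, and in how many stages do the bonds change?

The answer starts at the reactant end of the path, with the open-chain structure on the left of the reaction: `CCC[C:1](/[CH:4]=[CH:6]\[CH:8]=[CH2:9])=[C:3]=O>>CCC[C:1]1=[CH:4][CH:6]=[CH:8][CH2:9][C:3]1=O`. The step drawn here, read from left to right, is a six-electron ring closure of a dienylketene to a cyclohexa-2,4-dienone.

In the reactant, C1 has three partners: the propyl chain, the chain that starts at C4, and C3, to which it is doubly bonded. C3 is the central carbon of the ketene unit and also holds a double bond to oxygen, so C3 is bonded to two atoms only. From C1 the chain runs through C4, C6, C8 and C9, with double bonds at C4-C6 and C8-C9 and a single bond at C6-C8 between them. C9 is a methylene end.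

On the right, C9 is joined to C3, so a ring closes. That ring is six-membered and holds C1, C4, C6, C8, C9 and C3. Reading the two sides against each other gives the list of changes. One bond forms, C3-C9. C1-C4 rises to a double bond, and C6-C8 rises to a double bond. C3-C1 drops to a single bond, C4-C6 drops to a single bond, and C8-C9 drops to a single bond. None of the bonds on this list breaks. The carbon-oxygen bond is drawn double on both sides, and the propyl chain stays on C1.

The structures leave questions open. Where on the path does the transition state lie, and how high is it? At what point is the new bond midway through its change? In how many stages do the bonds change?

Two conventions come in here. The level is B3LYP-D3(BJ)/def2-SVP in the gas phase and the energies are given in electronic energy, unless something else is named; a barrier is counted from the minimum at the reactant end of the path. The bond orders are of Wiberg's kind, in the IAO basis.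

The one bond that is wholly new is C3-C9, so the gap between C3 and C9 is the thing to look at along the path. 3% into the stretch of the path in which the bonds change, the electronic energy at B3LYP-D3(BJ)/def2-SVP in the gas phase stands at 2.8 kcal/mol above the minimum at the reactant end of the path; C3-C9 is 2.59 Å long (bond order 0.08).

The next place to look is the top of the climb. The transition state lies at 36% of the stretch of the path in which the bonds change. How far have the bond changes come there? Judged by how far the bond changes have come, the transition state is early. The height of that saddle point is the next question. The calculation gives a barrier of 5.7 kcal/mol in electronic energy above the minimum at the reactant end of the path at B3LYP-D3(BJ)/def2-SVP in the gas phase. Beside it stands a barrier of 8.8 kcal/mol in electronic energy above the minimum at the reactant end of the path at ωB97M-V/def2-TZVP//B3LYP-D3(BJ)/def2-SVP in the gas phase.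

Now back to the new bond. At what point is it midway through its change? C3-C9 is half changed at 54% of the stretch of the path in which the bonds change. And in how many stages do the bonds on the list change? Along the path the bonds change in one stage.

On the other side of the transition state, C3 and C9 are the atoms to look at once more. 94% into the stretch of the path in which the bonds change, the electronic energy at B3LYP-D3(BJ)/def2-SVP in the gas phase stands at 22.3 kcal/mol below the minimum at the reactant end of the path; C3-C9 is 1.66 Å long (bond order 0.90). The point at 94% of that stretch is not the path's end: its energy stands 10.9 kcal/mol above the minimum at the product end of the path. The step has a reaction energy in electronic energy between the minima at the two ends of the path at B3LYP-D3(BJ)/def2-SVP in the gas phase that comes to -33.2 kcal/mol.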